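How high is the barrier in this step? Leave that question open for a moment and turn to the drawing.

`[Ni:2]([Br:5])([CH2:4][CH2:3]c1cc2c(=O)c(c([nH]c2cc1OC)C)C)<-[C:6]1N(C(C)=C(C)N1C)C>>[NiH:2]<-1([Br:5])(<-[CH:3](c2c(cc3c(c2)c(=O)c(c(C)[nH]3)C)OC)=[CH2:4]1)<-[C:6]1N(C)C(C)=C(C)N1C`

The step is the loss of a beta hydrogen from a nickel alkyl to the metal. What sits on the metal? The ligands on Ni2 at the start include a tetramethyl imidazolylidene carbene and bromide. Ni2 also holds C4, and C4-C3 leads on to a quinolone core, which bears methyl groups on its nitrogen ring and a methoxy group on its carbon ring. The neural network potential OrbMol v2 yielded energies and structures. Which atoms take part in the change? As drawn, Ni2-H3 forms while C3-H3 breaks; C3 joins Ni2 as part of the bound alkene. How do you read the end of the drawing? Arrows in the drawing mark atoms through which ligands lend electrons to the metal, and neighbouring carbons with arrows are held side-on as one unit. What is hidden from you at the start? Though it is not drawn, at the start H3 and C3 are already held by Ni2, an agostic contact. And how do the groups stand around the metal? At the start C4 stands across Ni2 from C6, at the end the former H3 from Br5; forms with the ligands rearranged were left out.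

Now let the shape speak, and follow the moving hydrogen H3 first. How far is it from the metal along the way? In the starting form Ni2-H3 is 1.63 Å, at the top of the barrier 1.44 Å, in the final form 1.44 Å. What holds it on the carbon side? C3-H3 is 1.22 Å in the starting form, and in the starting form the angle C3-H3-Ni2 measures 96°. The saddle-point length of C3-H3 is left out, as the method fixes it less well. How is the carbon C3 placed? In the starting form Ni2-C3 stands at 2.13 Å. What happens in the chain that becomes the alkene? In the starting form C4-C3 is 1.48 Å, at the top of the barrier 1.40 Å, in the final form 1.36 Å, and Ni2-C4 goes from 1.89 Å in the starting form to 2.00 Å at the top of the barrier. What about the two ligands that stay on the metal? Ni2-C6 goes from 1.96 Å in the starting form to 1.90 Å at the top of the barrier and to 1.87 Å in the final form, and Ni2-Br5 stands at 2.39 Å at the top of the barrier, against 2.32 Å in the starting form and 2.41 Å in the final form.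

Now turn to the energies. OrbMol v2 imitates ωB97M-V/def2-TZVPD; a small network trained at that level on similar steps corrected the electronic energies. All three points were computed with paired spins, as a singlet. The zero is the first minimum, with gas-phase electronic energy. The answer to your opening question is that this step has a barrier that comes to 2.6 kcal/mol. One initial conformer lies behind the barrier. Where does the step finish? The end lies 1.7 kcal/mol below the start. What must you keep in mind when you read these figures? In one direction, forward or back, the barrier is near the method's error, and electronic energies hold no zero-point energy, and a hydrogen moves in this step.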